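The bonds that have to be made and broken are read from the labelled reaction: `COC(=O)[C:3](C)=[N+:8]=[N-:1].FC(F)(F)[C:7]#[CH:2]>>COC(=O)[C@:3]1(C)[N:8]=[N:1][C:7](C(F)(F)F)=[CH:2]1`. The step drawn here, read from left to right, is a 1,3-dipolar cycloaddition of a diazo compound to an alkyne. Two bonds are new on the product side, C3-C2 and N1-C7, each joining an end of the diazo unit to an end of the alkyne. No bond is gone outright: C3-N8, double in the diazo compound, drops to a single bond, and C2-C7, a triple bond in the alkyne, stands as a double bond in the product. The diazo compound, `COC(=O)[C:3](C)=[N+:8]=[N-:1]`, has C3 as its carbon end, N8 as its central nitrogen with a formal positive charge, and N1 as its terminal nitrogen with a formal negative charge. On C3 stand a methyl group and a methyl ester group. The alkyne, `[CH:2]#[C:7]C(F)(F)F`, is terminal: C2 carries its one hydrogen, and C7 carries the trifluoromethyl group. The drawing thus pairs C3 with the hydrogen-bearing carbon and N1 with the carbon that bears the trifluoromethyl group. The product, `COC(=O)[C@@:3]1(C)[CH:2]=[C:7](C(F)(F)F)[N:1]=[N:8]1`, is one neutral molecule with a five-membered ring of C3, N8, N1, C7 and C2, and neither nitrogen carries a formal charge in it. C3 has four single bonds there and is a stereocentre, drawn as one configuration. Energies, geometries and harmonic frequencies alike come from B3LYP-D3(BJ)/def2-SVP, gas phase; the class is one in which two molecules become one; both reaction energies are taken between the separate, relaxed molecules of the two sides, the reactant side's energy being taken off the product side's. The correction of this step is +4.2 kcal/mol: its reaction energy is -49.9 kcal/mol in electronic energy and -45.7 kcal/mol with zero-point energy. The correction is a change in zero-point energy, the energy that every vibration keeps even at absolute zero: two molecules end as one, so free motion has turned into further vibrations, and the product side holds more zero-point energy. For the 22,029 computed steps of whatever class in which two molecules become one, the largest with 28 non-hydrogen atoms, the corrections have their median at +4.5 kcal/mol; +3.4 kcal/mol to +5.6 kcal/mol holds four in five; a step of an unknown class can go by this: add 4.5 kcal/mol to its electronic reaction energy, give or take 1.1 kcal/mol. That margin comes from the classes counted, most of them cycloadditions, and holds less often outside them. Among 479 counted steps of this class the median correction is +4.5 kcal/mol; +3.7 kcal/mol to +5.4 kcal/mol holds four in five; this step lies inside that range. To estimate the reaction energy with zero-point energy of a further step of this class, add 4.5 kcal/mol to its electronic reaction energy and allow 0.9 kcal/mol, as far as that range reaches from the median; both margins are on the correction between the two kinds of energy, neither on the level's own error. For this step the coarser estimate is -45.4 kcal/mol, the computed value -45.7 kcal/mol: 0.3 kcal/mol away, inside the coarser rule's margin of 1.1 kcal/mol. Worked with the class's median, -49.9 kcal/mol plus 4.5 kcal/mol comes to -45.4 kcal/mol, 0.3 kcal/mol from the computed -45.7 kcal/mol, inside the class's margin of 0.9 kcal/mol; of the two rules neither lands nearer.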